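Start with the drawing: `C[C:6]1(C)[C:5](=O)[O:7][C@@H:9]1c1ccc(C(F)(F)F)cc1>>C[C:6](C)=[C:5]=O.FC(F)(F)c1ccc([CH:9]=[O:7])cc1`. The forecaster thought first of the four-membered ring and of how unevenly it would come apart. The step drawn here, read from left to right, is a [2+2] cycloreversion of a beta-lactone to a ketene and a carbonyl compound.

The drawing itself shows plenty. The ring holds C5, C6, O7 and C9. C5 is the carbonyl carbon of the ester, C6 carries two methyl groups, and C9 carries one hydrogen and the aryl ring with its trifluoromethyl group in the para position. C6-C9 and O7-C5 break. C6-C5 rises to a double bond in the ketene, and C9-O7 rises to a double bond in the aldehyde.

The forecaster reasoned that these two breaking bonds were of quite different character and would stretch unevenly. Breaking C6-C9 would move electron density toward the carbonyl group on C5, where it could be held. That same break would leave a partial positive charge on C9, which the neighbouring O7 should support. The forecaster judged that breaking O7-C5 would give a less comfortable spread of charge, with negative charge on O7 and acylium character on C5. It concluded that C6-C9 would be stretched a good deal at the transition state and that O7-C5 would be stretched only modestly.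

On the energy, the forecaster reasoned that orbital symmetry would force an uneven, partly charge-separated path. It thought that this would cost dearly despite the release from the ring. The forecaster also thought that the trifluoromethyl group would make positive charge on C9 slightly harder to carry. As for the look of the transition state, the forecaster expected it to be central, since much of the reorganisation would still be to come on the oxygen side.

Now to the calculation. Unless something else is named, an energy here is an electronic energy at ωB97M-V/def2-TZVP on geometries from B3LYP-D3(BJ)/def2-SVP in the gas phase, and a barrier is counted from the minimum at the reactant end of the path. To come apart, the lactone has to pass a barrier of 60.5 kcal/mol in electronic energy above the minimum at the reactant end of the path at ωB97M-V/def2-TZVP//B3LYP-D3(BJ)/def2-SVP in the gas phase. The blind forecast of 48.0 kcal/mol for the barrier in electronic energy above the minimum at the reactant end of the path at ωB97M-V/def2-TZVP//B3LYP-D3(BJ)/def2-SVP in the gas phase was 12.5 kcal/mol too low. The two products stand at the far end of the path, with a reaction energy in electronic energy between the minima at the two ends of the path at ωB97M-V/def2-TZVP//B3LYP-D3(BJ)/def2-SVP in the gas phase that comes to 30.1 kcal/mol.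

The saddle point itself has a single imaginary frequency of 451i cm-1. In that motion, O7-C5 makes up 90% of the stretching of the two breaking bonds in the imaginary mode, and C6-C9 makes up 10% of the stretching of the two breaking bonds in the imaginary mode.

Next come the ring bonds, one at a time. The carbon-carbon bond starts with C6-C9 at 1.57 Å at the reactant end of the path, and the saddle point has C6-C9 at 2.49 Å at the transition state. The forecast of 2.20 Å for C6-C9 was 0.29 Å too short. The carbon-oxygen bond on the ester side starts with O7-C5 at 1.37 Å at the reactant end of the path, and the saddle point has O7-C5 at 1.75 Å at the transition state. The forecast of 1.85 Å for O7-C5 was 0.10 Å too long, which counts as a hit.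

That leaves the question of where on the path the saddle point stands. Bond orders are Wiberg bond orders in the IAO basis and charges are IAO charges, at B3LYP-D3(BJ)/def2-SVP. The two breaking bonds have a bond order of 0.22 for C6-C9 at the transition state and a bond order of 0.45 for O7-C5. The bonds heading for the ketene and the aldehyde have a bond order of 1.37 for C6-C5 and a bond order of 1.32 for C9-O7. C6-C9 has covered 77% of the way to its product bond order, and O7-C5 has covered 57% of the way to its product bond order. The two breaking bonds have made 67% of their change in bond order on average. The blind forecast that the transition state would be central does not hold: this is a late transition state.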